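`C[C:2](=[O:4])/[C:6](C)=[C:3](/C)[CH3:9]`

Every member of this series starts from a ketone whose carbonyl carbon C2 carries O4 and a methyl group and is bonded to C6, one end of a tetrasubstituted double bond. The other alkene carbon, C3, bears two methyl groups, and one of them is C9, the carbon that holds the migrating H9. The methyl member, `C[C:2](=[O:4])[C:6](C)=[C:3](C)[CH3:9]`, has a further methyl group on C6. The reacting atoms lie along one chain: C9, C3, C6, C2, O4. The step as drawn is `C[C:2](=[O:4])/[C:6](C)=[C:3](/C)[CH3:9]>>C/[C:2]([OH:4])=[C:6](\C)[C:3](C)=[CH2:9]`. H9 travels from C9 to O4. H9-C9 breaks and H9-O4 forms. In the same step C9-C3 rises to a double bond, C3-C6 drops to a single bond, C6-C2 rises to a double bond and C2-O4 drops to a single bond. The product, `[CH2:9]=[C:3](C)/[C:6](C)=[C:2](/C)[OH:4]`, carries a hydroxyl group on C2 and a methylene end at C9.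

All of this is common to the five members, which differ in one place: the group on C6. C6 is bonded to C3 and to C2, so the varied group stands at the middle of the chain and touches neither C9 nor O4 directly. In the cyano member, `C[C:2](=[O:4])[C:6](C#N)=[C:3](C)[CH3:9]`, C6 bears a carbon triple-bonded to nitrogen. In the methoxy member, `CO[C:6]([C:2](C)=[O:4])=[C:3](C)[CH3:9]`, an oxygen sits on C6 and carries a methyl group. In the acetoxy member, `CC(=O)O[C:6]([C:2](C)=[O:4])=[C:3](C)[CH3:9]`, the oxygen on C6 carries a carbonyl group with its own methyl. In the ethoxycarbonyl member, `CCOC(=O)[C:6]([C:2](C)=[O:4])=[C:3](C)[CH3:9]`, C6 bears a carbon with a double bond to one oxygen and a single bond to an ethoxy oxygen. As drawn, the members fall into two groups: the methyl, cyano and ethoxycarbonyl groups join C6 through carbon, and the methoxy and acetoxy groups join it through oxygen. Within the first group, the cyano and ethoxycarbonyl groups have a multiple bond at the attached carbon, and the methyl group has none. The acetoxy and ethoxycarbonyl groups each hold a carbonyl of their own, joined to C6 through an oxygen in the first case and directly in the second.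

From these structures alone the forecaster reasoned that H9 would leave C9 as something close to a proton. It reasoned that the electron pair of the breaking bond would flow into the carbon framework. The forecaster expected that the chain C9, C3, C6 would take on negative character as O4 took up H9. It argued that groups on C6 that pull electron density out of the framework by conjugation should lower the barrier, and that groups that push density in should raise it. The forecaster argued that an oxygen on C6 would stabilise the reactant through conjugation with the carbonyl on C2, a mistaken premise, since such an oxygen donates into the C3-C6 double bond and is only cross-conjugated with that carbonyl. The forecaster judged that the compact and strongly withdrawing cyano group would give the lowest barrier. The forecaster expected that the ethoxycarbonyl group would come next as a second withdrawing group. The methyl group should stand in the middle as a nearly neutral reference. The forecaster reasoned that the acetoxy group would follow, since its oxygen lone pair should be partly drawn into its own carbonyl. The forecaster expected that the methoxy group would have the highest barrier as the strongest donor into C6.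

The energies come next. What follows is electronic energy at ωB97M-V/def2-TZVP on geometries from B3LYP-D3(BJ)/def2-SVP in the gas phase wherever nothing else is named, with each barrier counted from the minimum at the reactant end of the path. Across the five members the calculation finds a range of 5.0 kcal/mol between the lowest and the highest value of the barrier in electronic energy above the minimum at the reactant end of the path at ωB97M-V/def2-TZVP//B3LYP-D3(BJ)/def2-SVP in the gas phase in the series. The blind forecast that the barriers would rise in the order the cyano member, the ethoxycarbonyl member, the methyl member, the acetoxy member and the methoxy member does not hold: in rising order of the barrier in electronic energy above the minimum at the reactant end of the path at ωB97M-V/def2-TZVP//B3LYP-D3(BJ)/def2-SVP in the gas phase: the ethoxycarbonyl member, 26.8 kcal/mol; the cyano member, 28.8 kcal/mol, and the methyl member, 28.9 kcal/mol, about the same; the acetoxy member, 31.8 kcal/mol, and the methoxy member, 31.8 kcal/mol, about the same. The geometry optimisations themselves give a range of 6.7 kcal/mol between the lowest and the highest value of the barrier in electronic energy above the minimum at the reactant end of the path at B3LYP-D3(BJ)/def2-SVP in the gas phase in the series.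

What does the saddle point look like in each member? By bond order is meant the Wiberg bond order in the IAO basis, by charge the IAO charge, at B3LYP-D3(BJ)/def2-SVP. The transition state is central in all five members. With oxygen on C6, the optimised structures have 1.23 Å for H9-O4 and 1.40 Å for H9-C9 at the transition state of the methoxy member and 1.23 Å for H9-O4 and 1.40 Å for H9-C9 at the transition state of the acetoxy member. With carbon on C6, the distances are 1.23 Å for H9-O4 and 1.39 Å for H9-C9 at the transition state of the methyl member, 1.26 Å for H9-O4 and 1.38 Å for H9-C9 at the transition state of the cyano member and 1.27 Å for H9-O4 and 1.35 Å for H9-C9 at the transition state of the ethoxycarbonyl member. H9-C9 and H9-O4 are about equally far along at the transition state of the ethoxycarbonyl member, and at the transition state of the methoxy member, H9-C9 and H9-O4 are about equally far along.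

Next come the two ends of each path. In rising order of the reaction energy in electronic energy between the minima at the two ends of the path at ωB97M-V/def2-TZVP//B3LYP-D3(BJ)/def2-SVP in the gas phase: the ethoxycarbonyl member, 5.1 kcal/mol; the cyano member, 8.8 kcal/mol, and the methyl member, 9.1 kcal/mol, about the same; the methoxy member, 11.7 kcal/mol, and the acetoxy member, 12.6 kcal/mol, about the same. Does the reaction energy go along with the barrier here? Among the five members, in every pair that differs in both, the lower barrier in electronic energy above the minimum at the reactant end of the path at ωB97M-V/def2-TZVP//B3LYP-D3(BJ)/def2-SVP in the gas phase goes with the lower reaction energy between the minima at the two ends of the path.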